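Given `C/[CH:3]=[C:8](/N)N[CH2:6][C:5](=O)O>>C[C@@H:3]([C:5](=O)O)[C@:8]1(N)N[CH2:6]1`, the question is what it takes to make C6-C8 and C5-C3 and to break C6-C5, and how high the barrier of that step stands. What is called its class here: steps of two public data sets, computed anew, whose bonds form, break and change in order between the same elements and in the same pattern as this one's.

The reactant is an open chain with no ring and no formal charge. A carbon-carbon double bond joins C3 and C8. C3 bears a methyl group and one hydrogen. C8 bears two nitrogens: a free amino group and a secondary amine nitrogen, which carries one hydrogen and links C8 to C6. C6 is a methylene carbon, and its other neighbour is C5, the carbon of a carboxylic acid group. The chain from C3 to C5 passes through C8, that secondary nitrogen and C6.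

Two bonds form and one breaks in this step, and one bond changes from double to single. C6-C5 breaks, and the carboxylic acid group leaves C6 as a unit, with its two oxygens and its hydrogen in place. C5-C3 forms, and the same group is now bound to C3. C6-C8 forms between the two carbons on either side of the secondary nitrogen. C8-C3 drops to a single bond. Every hydrogen stays on the atom that bears it in the reactant. At the saddle point the reacting atoms C3, C5, C6 and C8 form a ring of four atoms.

The product holds a new three-membered ring of C6, C8 and the secondary nitrogen. C8 now bears this ring, the amino group and C3, and C3 now bears the methyl group, one hydrogen, the carboxylic acid group and C8; both are drawn as stereocentres.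

Counted from the minimum at the reactant end of the path: electronic energies, gas phase, geometries from B3LYP-D3(BJ)/def2-SVP throughout. Between M06-2X/def2-TZVP and ωB97M-V/def2-TZVP this step's barrier moves by -1.2 kcal/mol: from 67.4 kcal/mol to 66.2 kcal/mol. Among the 256 steps of its class computed alike the median move is +0.8 kcal/mol; between -0.4 kcal/mol and +2.1 kcal/mol lie eight of ten: this step lies under the lower end of that span. What to allow for on a next step of this class computed alike: 1.3 kcal/mol around the barrier at M06-2X/def2-TZVP with the class's median added, as in eight of ten or more of these steps. For this step the sum is 68.2 kcal/mol and the barrier at ωB97M-V/def2-TZVP 66.2 kcal/mol: 2.0 kcal/mol apart, outside the allowance; with nothing added the two barriers lie 1.2 kcal/mol apart; this step is one of the 256 steps counted.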